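In the reaction `COC(=O)C[N+:4](=[CH2:8])[O-:7].FC(F)(F)C(F)(F)[CH:2]=[CH2:5]>>COC(=O)C[N:4]1[CH2:8][C@@H:2](C(F)(F)C(F)(F)F)[CH2:5][O:7]1`, the nitrogen N4 of the first partner carries three groups: the methylene carbon C8, joined to it by a double bond; the oxygen O7, which bears the negative formal charge; and a side chain, a methylene group that leads on to a methyl ester. N4 itself bears the positive formal charge. C8 has two hydrogens and no other substituent. The second partner has a bare methylene end at C5, while C2 carries one hydrogen and the pentafluoroethyl group. All the fluorine atoms stand on the two carbons of that group, and the ester group stands one carbon away from N4.

As drawn, from left to right, this step is a 1,3-dipolar cycloaddition of a nitrone to an alkene.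

Reading across the arrow, C8-C2 forms and O7-C5 forms. C8-N4 drops to a single bond, and so does C2-C5. The formal charges on N4 and O7 are gone in the drawing, and the product holds a ring of five atoms: N4, C8, C2, C5 and O7. C2 is drawn as a stereocentre. The transition state treated here is the exo one, with the pentafluoroethyl group as the reference group. The drawing leaves open how the two new bonds share the path, where the transition state lies on it and how high it stands.

Two conventions come in at this stage. Here the level is B3LYP-D3(BJ)/def2-SVP in the gas phase, energies are told in electronic energy and a barrier is measured from the complex of the two partners, save where something else is named. The bond orders are of Wiberg's kind, in the IAO basis.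

The atoms to look at along the path are C8 and C2 on one side, and O7 and C5 on the other. At 1% of the stretch of the path in which the bonds change, the electronic energy at B3LYP-D3(BJ)/def2-SVP in the gas phase is 2.6 kcal/mol above the complex of the two partners, with C8-C2 at 2.91 Å (bond order 0.05), O7-C5 at 2.57 Å (0.07).

Do C8-C2 and O7-C5 change in concert, or one after the other? Along the path O7-C5 and C8-C2 change together. The path runs in one stage.

Where does the transition state lie? At the transition state the two forming bonds stand, on average, at 37% of their change in bond order; under 40% counts as early and over 60% as late, so it is early; the per cent of the stretch measures something else, the place on the way.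

Which of the two new bonds has come further there? O7-C5 and C8-C2 are about equally far along at the transition state.

How high does the transition state stand? The climb comes out as a 9.3 kcal/mol barrier at B3LYP-D3(BJ)/def2-SVP in the gas phase, in electronic energy, above the complex of the two partners. Right beside it stands a 12.9 kcal/mol barrier at ωB97M-V/def2-TZVP//B3LYP-D3(BJ)/def2-SVP in the gas phase, in electronic energy, above the complex of the two partners.

The next place to look is again at C8 and C2, and at O7 and C5. At 58% of the stretch of the path in which the bonds change, the electronic energy at B3LYP-D3(BJ)/def2-SVP in the gas phase is 9.3 kcal/mol above the complex of the two partners, with C8-C2 at 2.25 Å (bond order 0.34), O7-C5 at 2.06 Å (0.38).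

The point at 58% of that stretch is not the path's end: its energy stands 37.1 kcal/mol above the minimum at the product end of the path. The calculation gives a reaction energy of -27.8 kcal/mol at B3LYP-D3(BJ)/def2-SVP in the gas phase, in electronic energy, between the minima at the two ends of the path.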